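`COC(=O)c1ccc([C@H:1]2[CH:7]=[CH:8][CH2:2][S@@:5](=O)[O:6]2)cc1`

Read straight off the drawing, C1 is a ring carbon bearing one hydrogen and a benzene ring, that benzene ring carries a methyl ester at the para position, and C2 is an unsubstituted methylene bonded to sulfur: `COC(=O)c1ccc([C@H:1]2[CH:7]=[CH:8][CH2:2][S@@:5](=O)[O:6]2)cc1>>COC(=O)c1ccc(/[CH:1]=[CH:7]/[CH:8]=[CH2:2])cc1.O=[S:5]=[O:6]`. As drawn, from left to right, this step is a retro-hetero-Diels-Alder loss of sulfur dioxide from a sultine to a diene. The sultine ring as drawn has six members, running C1, C7, C8, C2, S5, O6 and back to C1. C1 holds four different groups: hydrogen, the aryl group, O6 and C7. S5 holds C2, O6 and a second oxygen outside the ring, and the drawing shows that outer oxygen doubly bonded to sulfur on both sides of the arrow. C7 and C8 are the two alkene carbons of the ring, each with one hydrogen; C7 is attached to C1, and C8 to C2. C1 and S5 are both stereocentres in the reactant, and the products have none. Two ring bonds break: C2-S5 and C1-O6. The ring is cut in two places, so S5 and O6 leave in one molecule. O6-S5 rises to a double bond. C8-C7 drops to a single bond, while C2-C8 and C7-C1 each rise to a double bond. The result is an open chain of four carbons with the aryl group on an alkene carbon, C1, drawn trans to C8 across the new C7-C1 double bond. C2 is now a terminal methylene, and the benzene ring and its ester stand unchanged. Counted from the reactant at its lowest located minimum: electronic energies, gas phase, geometries from B3LYP-D3(BJ)/def2-SVP throughout. This step's barrier reads 16.4 kcal/mol at B3LYP/def2-SVP and 16.5 kcal/mol at B3LYP-D3(BJ)/def2-SVP, a move by +0.1 kcal/mol. Over 82 steps of the class, computed alike, that change has a median of -0.5 kcal/mol; its middle eight tenths run from -2.0 kcal/mol to +0.2 kcal/mol: this step lies inside that span. A small median move, -0.5 kcal/mol: what counts on a next step of this class computed alike is the allowance, 1.5 kcal/mol around the barrier at B3LYP/def2-SVP with the median added: it held in eight of ten or more of these steps. For this step the sum is 15.9 kcal/mol and the barrier at B3LYP-D3(BJ)/def2-SVP 16.5 kcal/mol: 0.6 kcal/mol apart, within the allowance; without the median added the miss is 0.1 kcal/mol; this step is one of the 82 steps counted.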